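The bonds to be made and broken, by label, come straight from `C[SiH:6](C)[C@H:5]1[CH:8]=[CH:2][CH:9]=[C:1]1c1ncco1>>C[SiH:6](C)[C@@:1]1(c2ncco2)[CH:5]=[CH:8][CH:2]=[CH:9]1`: Si6-C1 forms and Si6-C5 breaks. The step drawn here, read from left to right, is a [1,5]-sigmatropic shift of a silyl group around a cyclopentadiene ring.

Start with the reactant, `C[SiH:6](C)[C@H:5]1[CH:8]=[CH:2][CH:9]=[C:1]1c1ncco1`. Its carbocycle is five-membered, and going round it I meet C5, C8, C2, C9 and C1, with C1 bonded back to C5. C5 is the saturated ring carbon: it bears one hydrogen and the silyl group, and it is drawn with a defined configuration. The silyl group is Si6 carrying two methyl groups and one hydrogen. C8, C2 and C9 each bear one hydrogen. C1 bears no hydrogen; its substituent is an oxazole ring, attached through the oxazole carbon that stands between nitrogen and oxygen. The ring double bonds are C2-C8 and C1-C9, and C9-C2 is the single bond linking them. C5 and C1 are direct neighbours, so the silicon changes its ring partner between two adjacent carbons.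

Now the ring bonds, as drawn. C1-C9 drops to a single bond, and so does C2-C8. C5-C8 rises to a double bond, and so does C9-C2. No bond of the oxazole ring changes, and Si6 keeps both methyl groups and its hydrogen. New in `C[SiH:6](C)[C:1]1(c2ncco2)[CH:5]=[CH:8][CH:2]=[CH:9]1`: C1 is the saturated ring carbon, bearing Si6 and the oxazole ring on the same atom, while C5 keeps its hydrogen and now carries a double bond to C8.

The geometries come from B3LYP-D3(BJ)/def2-SVP; the barriers, electronic energies in the gas phase, count from the reactant at its lowest located minimum. -1.5 kcal/mol: by so much this step's barrier moves from B3LYP/def2-SVP, 19.6 kcal/mol, to B3LYP-D3(BJ)/def2-SVP, 18.1 kcal/mol. Its class, 212 steps computed alike, has a median of -0.4 kcal/mol for that change, with eight of ten from -1.1 kcal/mol to +0.4 kcal/mol: this step lies under the lower end of that span. A small median move, -0.4 kcal/mol: on a next step of this class computed alike allow for 0.8 kcal/mol around the barrier at B3LYP/def2-SVP with the median added: so near the sum came to the barrier at B3LYP-D3(BJ)/def2-SVP in eight of ten or more of these steps. For this step the sum is 19.2 kcal/mol and the barrier at B3LYP-D3(BJ)/def2-SVP 18.1 kcal/mol: 1.1 kcal/mol apart, outside the allowance.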